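`C(C(Nc1cccnc1N[CH2:5][C@@H:3]1[CH2:6][CH2:8][C@:9]([C:7]#N)([c:2]2cc(Cl)c(cc2)Cl)[CH2:1][CH2:4]1)=O)C(F)(F)F`

I start with the neighbours of the ring. On C9 sit a cyano group through C7 and a dichlorophenyl ring through C2. On C3 hangs a long side chain through C5, which runs on through a nitrogen to a pyridine ring bearing a fluorinated amide.

`C(C(Nc1cccnc1N[CH2:5][C@@H:3]1[CH2:6][CH2:8][C@:9]([C:7]#N)([c:2]2cc(Cl)c(cc2)Cl)[CH2:1][CH2:4]1)=O)C(F)(F)F`

The neural network potential OrbMol v2 gave the energies and structures. I read the moving part: it is the ring C9-C1-C4-C3-C6-C8, with C3 and C9 at opposite corners. The step is a cyclohexane ring moving out of its chair. Which chair do I hold? The chair is the one in which C7 on C9 is axial, C2 on C9 is equatorial and C5 on C3 is axial. The path starts from this chair, which need not be the lower one. From the chair the ring moves to a twist-boat. I set down the forecast first, blind to every energy.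

The forecaster began from the bare ring, which gave a reference climb and a reference twist-boat above the chair. It then judged the starting chair not the best one for this molecule, with the side chain through C5 axial and suffering gauche contacts with the ring and with the axial hydrogens on its own face. At C9 it saw the slim cyano group costing little in its axial seat and the dichlorophenyl ring comfortable in its equatorial one. Leaving the chair, it reasoned, let C5 swing outward, which released part of that strain and lowered both the barrier and the end energy a little against the bare ring. C9 worked slightly the other way, as twisting its torsions pushed the aryl ring toward hydrogens on C1 and C8. The long tail lay far from the moving torsions and was taken to follow along, with any folded contact perturbed a little. On balance the forecaster settled on a barrier slightly under the parent value and an end point somewhat under the parent's too.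

Now the calculation. I take the energies in order. The measure is gas-phase electronic energy, from the starting minimum, where nothing else is named. The ring makes a climb of 12.4 kcal/mol in electronic energy to the saddle point. One initial conformer lies behind the barrier. The forecast of 9.8 kcal/mol for the barrier in electronic energy proved 2.6 kcal/mol too low. At the same saddle I read a free energy barrier of 12.4 kcal/mol at 298 K (low modes treated after Grimme). Then the geometry. The ring's puckering amplitude moves from 0.56 Å through 0.56 Å in the transition structure to 0.78 Å. Next the end of the path. Counted from the start, the final form is 7.2 kcal/mol higher in electronic energy. On end minus start in electronic energy the forecaster said 4.5 kcal/mol, which is 2.7 kcal/mol too low. The free energy of the step at 298 K comes to 6.8 kcal/mol. The potential mimics ωB97M-V in def2-TZVPD. I write down a barrier of 5.2 kcal/mol in electronic energy for the way back. The step stops before the other chair, which was not calculated.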